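All four paths start from the same two molecules, the chlorofuran `Cl[c:9]1o[cH:4][cH:6][cH:7]1` and the enal `CC/[CH:8]=[CH:1]/C=O`. In the ring, C9 carries the chlorine and C4 a hydrogen, and both stand next to the ring oxygen. In the enal, C8 carries the ethyl group and C1 the formyl group. Every path joins C9 and C4 to these two alkene carbons, with two new carbon-carbon bonds. C1-C8 drops to a single bond, as do C9-C7 and C6-C4, and C7-C6 rises to a double bond. At every transition state the reacting atoms form a ring of six atoms, and in every one the formyl C=O is s-cis to the reacting C1-C8 double bond.

The fork lies in the pairing and in the name. On the ortho paths C9-C1 and C4-C8 form; on the meta paths C9-C8 and C4-C1 form. Each pairing occurs as an endo path and as an exo path. That gives four products, taken in this order: endo ortho `CC[C@@H]1[C@H]2C=C[C@](Cl)(O2)[C@H]1C=O`, endo meta `CC[C@@H]1[C@@H](C=O)[C@H]2C=C[C@]1(Cl)O2`, exo meta `CC[C@H]1[C@H](C=O)[C@H]2C=C[C@]1(Cl)O2` and exo ortho `CC[C@@H]1[C@@H](C=O)[C@]2(Cl)C=C[C@H]1O2`. In labelled form the endo ortho step is `Cl[c:9]1o[cH:4][cH:6][cH:7]1.CC/[CH:8]=[CH:1]/C=O>>CC[C@@H:8]1[C@@H:4]2O[C@@:9](Cl)([CH:7]=[CH:6]2)[C@H:1]1C=O`. Throughout, bond orders are Wiberg bond orders in the IAO basis, at B3LYP-D3(BJ)/def2-SVP. How far has each new bond come at each transition state? What barrier does each path have, and which of the four, if any, stands apart?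

The endo ortho path comes up now. The optimised structure has C9-C1 at 2.54 Å and C4-C8 at 1.87 Å at the transition state of the endo ortho path. C9-C1 has covered 23% of the way to its product bond order, and C4-C8 has covered 61% of the way to its product bond order. What follows is electronic energy at ωB97M-V/def2-TZVP on geometries from B3LYP-D3(BJ)/def2-SVP in the gas phase wherever nothing else is named, with each barrier counted from the separated molecules. The step then has a barrier on the endo ortho path of 19.6 kcal/mol in electronic energy above the separated molecules at ωB97M-V/def2-TZVP//B3LYP-D3(BJ)/def2-SVP in the gas phase. Over the whole step the calculation gives a reaction energy on the endo ortho path of -13.9 kcal/mol in electronic energy between the separate, relaxed molecules of the two sides at ωB97M-V/def2-TZVP//B3LYP-D3(BJ)/def2-SVP in the gas phase.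

Now the endo meta path, with the other pairing. In the optimised structure, C9-C8 at the transition state of the endo meta path, 1.99 Å, is shorter than C4-C1, 2.33 Å. C9-C8 has covered 54% of the way to its product bond order at the transition state of the endo meta path, and C4-C1 has covered 34% of the way to its product bond order. The computed profile has a barrier on the endo meta path of 21.0 kcal/mol in electronic energy above the separated molecules at ωB97M-V/def2-TZVP//B3LYP-D3(BJ)/def2-SVP in the gas phase. The whole step comes to a reaction energy on the endo meta path of -13.4 kcal/mol in electronic energy between the separate, relaxed molecules of the two sides at ωB97M-V/def2-TZVP//B3LYP-D3(BJ)/def2-SVP in the gas phase.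

The exo meta path keeps that pairing. The computed saddle point shows C9-C8 at 1.97 Å and C4-C1 at 2.34 Å at the transition state of the exo meta path. C9-C8 has covered 54% of the way to its product bond order, and C4-C1 has covered 33% of the way to its product bond order. This step has a barrier on the exo meta path of 20.6 kcal/mol in electronic energy above the separated molecules at ωB97M-V/def2-TZVP//B3LYP-D3(BJ)/def2-SVP in the gas phase. Its whole course comes to a reaction energy on the exo meta path of -14.5 kcal/mol in electronic energy between the separate, relaxed molecules of the two sides at ωB97M-V/def2-TZVP//B3LYP-D3(BJ)/def2-SVP in the gas phase.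

The exo ortho path returns to the pairing of the opening case. Here the structure has C9-C1 at 2.46 Å and C4-C8 at 1.91 Å at the transition state of the exo ortho path. C9-C1 has covered 27% of the way to its product bond order, and C4-C8 has covered 57% of the way to its product bond order. The profile shows a barrier on the exo ortho path of 21.8 kcal/mol in electronic energy above the separated molecules at ωB97M-V/def2-TZVP//B3LYP-D3(BJ)/def2-SVP in the gas phase. The whole step comes to a reaction energy on the exo ortho path of -13.4 kcal/mol in electronic energy between the separate, relaxed molecules of the two sides at ωB97M-V/def2-TZVP//B3LYP-D3(BJ)/def2-SVP in the gas phase.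

The four barriers, set side by side, span a range of 2.2 kcal/mol between the lowest and the highest value of the barrier in electronic energy above the separated molecules at ωB97M-V/def2-TZVP//B3LYP-D3(BJ)/def2-SVP in the gas phase in the series. Two paths need a word of their own: the barrier in electronic energy above the separated molecules at ωB97M-V/def2-TZVP//B3LYP-D3(BJ)/def2-SVP in the gas phase of the endo ortho path and that of the exo meta path lie 1.0 kcal/mol apart, which counts as about the same. For this pair, the endo ortho path and the exo meta path lie too close to name a winner. Between the two endo paths, going from the endo meta path to the endo ortho path lowers the barrier in electronic energy above the separated molecules at ωB97M-V/def2-TZVP//B3LYP-D3(BJ)/def2-SVP in the gas phase by 1.4 kcal/mol, from 21.0 kcal/mol to 19.6 kcal/mol. Between the two ortho paths, going from the exo ortho path to the endo ortho path lowers the barrier in electronic energy above the separated molecules at ωB97M-V/def2-TZVP//B3LYP-D3(BJ)/def2-SVP in the gas phase by 2.2 kcal/mol, from 21.8 kcal/mol to 19.6 kcal/mol. Between the two meta paths, the barrier in electronic energy above the separated molecules at ωB97M-V/def2-TZVP//B3LYP-D3(BJ)/def2-SVP in the gas phase on the exo meta path, 20.6 kcal/mol, and that on the endo meta path, 21.0 kcal/mol, are about the same. Across the pairings, the barrier in electronic energy above the separated molecules at ωB97M-V/def2-TZVP//B3LYP-D3(BJ)/def2-SVP in the gas phase on the endo meta path, 21.0 kcal/mol, and that on the exo ortho path, 21.8 kcal/mol, are about the same.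

What sets the transition states apart? On the ortho pairing, which of C9-C1 and C4-C8 has come further? At the transition state of the endo ortho path, C9-C1 is less advanced than C4-C8, and at the transition state of the exo ortho path, C9-C1 is less advanced than C4-C8. And for C9-C8 and C4-C1 on the exo meta path? At the transition state of the exo meta path, C4-C1 is less advanced than C9-C8. Where along its path does each transition state stand? The transition state is central in all four paths.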